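`[CH:7]#[N+:2][NH-:9].CC(C)C[C:4]1=[CH:3]CCC1`

Study notes, one cycloaddition step. C4 carries the isobutyl group, and C3, its partner in the double bond, carries a single hydrogen. The alkene sits in a five-membered carbon ring. On the other molecule, C7 and N9 each carry one hydrogen. N2 stands between them with the formal positive charge, and N9 has the formal negative charge. The step as drawn: `[CH:7]#[N+:2][NH-:9].CC(C)C[C:4]1=[CH:3]CCC1>>CC(C)C[C@:4]12CCC[C@H:3]1[CH:7]=[N:2][NH:9]2`.

As drawn, from left to right, this step is a 1,3-dipolar cycloaddition of a nitrile imine to an alkene.

Two bonds form, C7-C3 and N9-C4. C3-C4 drops to a single bond, and C7-N2 goes from triple to double as drawn. A new five-membered ring closes onto the old one.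

The forecaster reasoned that the dipole has no aryl group to delocalize its charge, and that it should be highly reactive. The forecaster thought that the isobutyl group would raise the alkene's highest occupied orbital and also impede the new bond at C4, and that the two effects should roughly offset. The forecaster reasoned that two pi bonds would turn into two strong sigma bonds, and that the charge separation of the dipole would be relieved. It expected a strongly exothermic step, and it thought that the quaternary carbon and the ring fusion would cost some of that back.

Now the height of the barrier. Energies are given in electronic energy at ωB97M-V/def2-TZVP//B3LYP-D3(BJ)/def2-SVP in the gas phase and a barrier is counted from the separated molecules, unless something else is named. The calculation gives an 8.5 kcal/mol barrier at ωB97M-V/def2-TZVP//B3LYP-D3(BJ)/def2-SVP in the gas phase, in electronic energy, above the separated molecules. On that barrier, the blind forecast of 13.0 kcal/mol for the barrier in electronic energy above the separated molecules at ωB97M-V/def2-TZVP//B3LYP-D3(BJ)/def2-SVP in the gas phase lies 4.5 kcal/mol over the calculated value.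

Zero-point energy is the first correction, and the same saddle point shows a 9.8 kcal/mol barrier at ωB97M-V/def2-TZVP//B3LYP-D3(BJ)/def2-SVP in the gas phase, in electronic energy with zero-point energy, above the separated molecules. At B3LYP-D3(BJ)/def2-SVP in the gas phase, electronic energy with zero-point energy in place of electronic energy raises the barrier, counted from the separated molecules, by 1.3 kcal/mol.

The enthalpy of activation is the enthalpy difference between the saddle point and the separated molecules, which puts thermal energy and a pressure-volume term on top of the zero-point-corrected energy.

Here the step has a 9.2 kcal/mol barrier at ωB97M-V/def2-TZVP//B3LYP-D3(BJ)/def2-SVP in the gas phase, in enthalpy, above the separated molecules. At B3LYP-D3(BJ)/def2-SVP in the gas phase, enthalpy in place of electronic energy moves the barrier, counted from the separated molecules, by 0.7 kcal/mol: the two values count as about the same.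

Free energy is the next kind, and the saddle point stands at a 21.7 kcal/mol barrier at ωB97M-V/def2-TZVP//B3LYP-D3(BJ)/def2-SVP in the gas phase, in free energy (harmonic, 1 atm), above the separated molecules. At B3LYP-D3(BJ)/def2-SVP in the gas phase, free energy (harmonic, 1 atm) in place of electronic energy raises the barrier, counted from the separated molecules, by 13.2 kcal/mol. The treatment of the low modes gives a 22.0 kcal/mol barrier at ωB97M-V/def2-TZVP//B3LYP-D3(BJ)/def2-SVP in the gas phase, in free energy (low modes after Grimme, 1 atm), above the separated molecules. The standard state is the last switch, and the harmonic treatment then gives a 19.8 kcal/mol barrier at ωB97M-V/def2-TZVP//B3LYP-D3(BJ)/def2-SVP in the gas phase, in free energy (harmonic, 1 M), above the separated molecules. With the low-mode treatment the same switch gives a 20.1 kcal/mol barrier at ωB97M-V/def2-TZVP//B3LYP-D3(BJ)/def2-SVP in the gas phase, in free energy (low modes after Grimme, 1 M), above the separated molecules.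

Where the step leads comes last. The path has a -63.0 kcal/mol reaction energy at ωB97M-V/def2-TZVP//B3LYP-D3(BJ)/def2-SVP in the gas phase, in electronic energy, between the minima at the two ends of the path. It also has a -56.2 kcal/mol reaction energy at B3LYP-D3(BJ)/def2-SVP in the gas phase, in electronic energy, between the minima at the two ends of the path. The two sides show a -67.9 kcal/mol reaction energy at ωB97M-V/def2-TZVP//B3LYP-D3(BJ)/def2-SVP in the gas phase, in electronic energy, between the separate, relaxed molecules of the two sides. The blind forecast of -48.0 kcal/mol for the reaction energy in electronic energy between the separate, relaxed molecules of the two sides at ωB97M-V/def2-TZVP//B3LYP-D3(BJ)/def2-SVP in the gas phase lies 19.9 kcal/mol over the calculated value.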